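I start with what is drawn: `CNC(=O)[C:4]([N:5](C)[CH2:8][CH:9]=[CH2:6])=[CH2:1]>>CNC(=O)/[C:4](=[N:5]\C)[CH2:1][CH2:6][CH:9]=[CH2:8]`. C4 carries a secondary amide group and the nitrogen N5. N5 carries a methyl group and the allyl chain that starts at C8. C1 is a bare methylene end, and so is C6.

I commit to the bond changes. C1-C6 forms. N5-C8 breaks. C4-N5 rises to a double bond, and C8-C9 rises to a double bond. C1-C4 drops to a single bond, and C9-C6 drops to a single bond. The reacting atoms make a ring of six atoms at the saddle point, in the boat shape.

What would one expect from the structures alone? The forecaster reasoned that a stronger single bond replaces the one given up and that the new double bond to nitrogen outweighs the one consumed, so the step should release energy. It thought that the amide's effect would roughly cancel between the two sides, and that donation from nitrogen in the reactant would trim the release. For the barrier, the forecaster argued that nitrogen donation toward C1 should ease the shift, with the amide expected to help. It reasoned that the boat should cost extra over a chair.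

Now I need an energy, and a convention for it: what follows is electronic energy at ωB97M-V/def2-TZVP on geometries from B3LYP-D3(BJ)/def2-SVP in the gas phase wherever nothing else is named, with each barrier counted from the reactant at its lowest located minimum. For the climb, the calculation finds a barrier in electronic energy above the reactant at its lowest located minimum at ωB97M-V/def2-TZVP//B3LYP-D3(BJ)/def2-SVP in the gas phase that comes to 43.6 kcal/mol. The blind forecast of 31.0 kcal/mol for the barrier in electronic energy above the reactant at its lowest located minimum at ωB97M-V/def2-TZVP//B3LYP-D3(BJ)/def2-SVP in the gas phase was 12.6 kcal/mol too low. Across the step I get a reaction energy of -5.1 kcal/mol in electronic energy between the separate, relaxed molecules of the two sides at ωB97M-V/def2-TZVP//B3LYP-D3(BJ)/def2-SVP in the gas phase. On that quantity, the blind forecast of -16.0 kcal/mol for the reaction energy in electronic energy between the separate, relaxed molecules of the two sides at ωB97M-V/def2-TZVP//B3LYP-D3(BJ)/def2-SVP in the gas phase was 10.9 kcal/mol too low.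

Same saddle point, other kinds of energy. With zero-point energy I have a barrier in electronic energy with zero-point energy above the reactant at its lowest located minimum at ωB97M-V/def2-TZVP//B3LYP-D3(BJ)/def2-SVP in the gas phase that comes to 42.1 kcal/mol. Next comes a barrier in enthalpy above the reactant at its lowest located minimum at ωB97M-V/def2-TZVP//B3LYP-D3(BJ)/def2-SVP in the gas phase that comes to 41.9 kcal/mol. Then a barrier in free energy (harmonic, 1 atm) above the reactant at its lowest located minimum at ωB97M-V/def2-TZVP//B3LYP-D3(BJ)/def2-SVP in the gas phase that comes to 42.3 kcal/mol.

The low modes need a word. After Grimme, each vibration's entropy lies between that of a harmonic oscillator and that of a free rotor, closer to the rotor the softer the vibration, while zero-point energy and enthalpy stay harmonic. That treatment yields a barrier in free energy (low modes after Grimme, 1 atm) above the reactant at its lowest located minimum at ωB97M-V/def2-TZVP//B3LYP-D3(BJ)/def2-SVP in the gas phase that comes to 42.3 kcal/mol. At the other standard state I find a barrier in free energy (low modes after Grimme, 1 M) above the reactant at its lowest located minimum at ωB97M-V/def2-TZVP//B3LYP-D3(BJ)/def2-SVP in the gas phase that comes to 42.3 kcal/mol.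

Now other levels, same geometries: on the geometries optimised at B3LYP-D3(BJ)/def2-SVP, the saddle point's and those of the minima on both sides, the barrier in electronic energy above the reactant at its lowest located minimum in the gas phase comes to 38.4 kcal/mol at B3LYP-D3(BJ)/def2-SVP, 37.8 kcal/mol at B3LYP/6-31G(d), 43.5 kcal/mol at M06-2X/def2-TZVP, 40.8 kcal/mol at PBE0-D3(BJ)/def2-SVP and 43.6 kcal/mol at ωB97M-V/def2-TZVP. Against the geometry's own level, going from B3LYP-D3(BJ)/def2-SVP to M06-2X/def2-TZVP//B3LYP-D3(BJ)/def2-SVP, in electronic energy in the gas phase, raises the barrier, counted from the reactant at its lowest located minimum, by 5.1 kcal/mol. Likewise, going from B3LYP-D3(BJ)/def2-SVP to PBE0-D3(BJ)/def2-SVP//B3LYP-D3(BJ)/def2-SVP, in electronic energy in the gas phase, raises the barrier, counted from the reactant at its lowest located minimum, by 2.5 kcal/mol. Also, going from B3LYP-D3(BJ)/def2-SVP to B3LYP/6-31G(d)//B3LYP-D3(BJ)/def2-SVP, in electronic energy in the gas phase, moves the barrier, counted from the reactant at its lowest located minimum, by 0.6 kcal/mol, which counts as about the same.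

Solvent models come at the end. For acetonitrile, going from the gas phase to the SMD (solvation model based on density) continuum model of acetonitrile at B3LYP-D3(BJ)/def2-SVP, in electronic energy, moves the barrier, counted from the reactant at its lowest located minimum, by 0.2 kcal/mol, which counts as about the same. For toluene, going from the gas phase to the SMD (solvation model based on density) continuum model of toluene at B3LYP-D3(BJ)/def2-SVP, in electronic energy, moves the barrier, counted from the reactant at its lowest located minimum, by 0.3 kcal/mol, which counts as about the same.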